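Look at what sits on the reacting atoms. The small partner is `[CH:3]#[N+:9][NH-:1]`: C3 carries one hydrogen and is triple-bonded to N9, N9 holds the formal positive charge, and N1 at the other end carries a hydrogen and the formal negative charge. The other partner is `C[C:2]#[C:8]c1cccc(C#N)c1`, an alkyne with two different ends: C2 bears a methyl group, and C8 bears a benzene ring with a cyano group in the meta position.

What can these two do? The chain ends C3 and N1 must each bond to one alkyne carbon, and you can pair them in two ways. Path 2 is `[CH:3]#[N+:9][NH-:1].C[C:2]#[C:8]c1cccc(C#N)c1>>C[c:2]1[nH:1][n:9][cH:3][c:8]1-c1cccc(C#N)c1`: C3-C8 forms and N1-C2 forms. Path 1 is `[CH:3]#[N+:9][NH-:1].C[C:2]#[C:8]c1cccc(C#N)c1>>C[c:2]1[cH:3][n:9][nH:1][c:8]1-c1cccc(C#N)c1`: here C3-C2 forms and N1-C8 forms. Either way, a five-membered ring closes.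

Which pairing should you bet on from the structures? The forecaster reasoned that conjugation with the ring would place the larger coefficient of the alkyne's empty orbital on C2. The forecaster expected the best orbital match to pair C3 with C2 and N1 with C8. The forecaster reasoned that the carbon-carbon bond would run ahead of the carbon-nitrogen bond. Charge and radical character would then collect on C8 in path 1, where the forecaster thought the ring would delocalize them. The methyl group on C2 in path 2 should offer only weak support. The forecaster also argued that path 1 would bring the compact nitrogen end toward the ring-bearing carbon. The forecaster expected that path 1 would have the lower barrier.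

What follows is electronic energy at ωB97M-V/def2-TZVP on geometries from B3LYP-D3(BJ)/def2-SVP in the gas phase, with each barrier counted from the separated molecules, wherever nothing else is named. The blind forecast that path 1 would have the lower barrier does not hold: the barrier in electronic energy above the separated molecules at ωB97M-V/def2-TZVP//B3LYP-D3(BJ)/def2-SVP in the gas phase on path 2, 10.5 kcal/mol, and that on path 1, 10.5 kcal/mol, are about the same.

Now walk out to the two saddle points. A word on the yardstick before you go on: bond orders are Wiberg bond orders in the IAO basis, at B3LYP-D3(BJ)/def2-SVP. Path 2 shows 2.32 Å for C3-C8 and 2.39 Å for N1-C2 at the transition state of path 2. There, the two forming bonds have made 17% of their change in bond order on average, and C3-C8 and N1-C2 are about equally far along at the transition state of path 2. On path 1 the calculation has 2.29 Å for C3-C2 and 2.47 Å for N1-C8 at the transition state of path 1. Here, the two forming bonds have made 16% of their change in bond order on average, and at the transition state of path 1, C3-C2 and N1-C8 are about equally far along. Where do these saddle points stand on the way to the products? The transition state is early in both paths.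

What separates the two in energy? The barrier in electronic energy above the separated molecules at ωB97M-V/def2-TZVP//B3LYP-D3(BJ)/def2-SVP in the gas phase of path 1 and that of path 2 lie 0.0 kcal/mol apart, which counts as about the same. Path 2 and path 1 lie too close to name a winner.

Now set the saddle points side by side. The mean share of their change in bond order that the two forming bonds have made at the transition state of path 2, 17%, and that at the transition state of path 1, 16%, are about the same. And how evenly do the two new bonds share the work? The synchronicity at the transition state of path 2, 0.95, is larger than that at the transition state of path 1, 0.87.

Next, the ends of the paths. In `C[c:2]1[nH:1][n:9][cH:3][c:8]1-c1cccc(C#N)c1`, the product of path 2, the methyl-bearing C2 is bonded to N1, the nitrogen with the hydrogen; in `C[c:2]1[cH:3][n:9][nH:1][c:8]1-c1cccc(C#N)c1`, the product of path 1, the ring-bearing C8 has that bond. How do the two compare in energy? The reaction energy in electronic energy between the separate, relaxed molecules of the two sides at ωB97M-V/def2-TZVP//B3LYP-D3(BJ)/def2-SVP in the gas phase on path 1, -107.5 kcal/mol, is higher than that on path 2, -109.5 kcal/mol.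

One last pair of numbers, for you to set beside the gap you have already seen: the barrier in electronic energy above the separated molecules at B3LYP-D3(BJ)/def2-SVP in the gas phase on path 2, 7.8 kcal/mol, and that on path 1, 7.3 kcal/mol, are about the same.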